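The question is what happens to the barrier and the transition state of an azide-alkyne cycloaddition when the ethyl group on the azide is exchanged for a vinyl group.

The ethyl member is drawn as `CC[N:6]=[N+:8]=[N-:4].c1cncc(C[C:3]#[CH:7])c1>>CC[n:6]1[n:8][n:4][cH:7][c:3]1Cc1cccnc1`, and the vinyl member starts from `C=C[N:6]=[N+:8]=[N-:4]` with the same alkyne, `[CH:7]#[C:3]Cc1cccnc1`. The varied group sits directly on N6, an atom that takes on a new bond, N6-C3. C3 carries the pyridylmethyl group and C7 carries a hydrogen. N4 is the terminal nitrogen of the azide, and the other new bond is N4-C7.

The forecaster reasoned that a vinyl group conjugates with the azide. It expected this to make the azide a better acceptor toward the alkyne. It also expected the slimmer vinyl group to form the N6-C3 bond with less repulsion. The forecaster expected part of the conjugation to be lost as the azide bends, and it judged that this would trim the gain. It concluded that the vinyl member would have the lower barrier, and it put a figure on the gap.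

The level is ωB97M-V/def2-TZVP//B3LYP-D3(BJ)/def2-SVP in the gas phase and the energies are given in electronic energy, unless something else is named; a barrier is counted from the separated molecules. Concerning the direction of the effect, the blind forecast that the vinyl member would have the lower barrier does not hold: the barrier in electronic energy above the separated molecules at ωB97M-V/def2-TZVP//B3LYP-D3(BJ)/def2-SVP in the gas phase for the vinyl member, 18.7 kcal/mol, is higher than that for the ethyl member, 16.6 kcal/mol. The blind forecast of 1.5 kcal/mol for the gap by which the vinyl member would lie below the other, both barriers taken in electronic energy above the separated molecules at ωB97M-V/def2-TZVP//B3LYP-D3(BJ)/def2-SVP in the gas phase, came out 3.6 kcal/mol too large. In the calculation, the barrier in electronic energy above the separated molecules at ωB97M-V/def2-TZVP//B3LYP-D3(BJ)/def2-SVP in the gas phase of the ethyl member lies 2.1 kcal/mol below that of the vinyl member.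

The group stands on N6. The bond to ask about next is N6-C3. The saddle points have N6-C3 at 2.22 Å at the transition state of the ethyl member and N6-C3 at 2.25 Å at the transition state of the vinyl member.

The other new bond, N4-C7, links the azide terminus to the alkyne terminus. Read against it, N6-C3 at the transition state of the ethyl member, 2.22 Å, is longer than N4-C7, 2.12 Å. The optimised structure of the other member has the same two bonds: N6-C3 at the transition state of the vinyl member, 2.25 Å, is longer than N4-C7, 2.10 Å.

The bond orders are of Wiberg's kind, in the IAO basis, at B3LYP-D3(BJ)/def2-SVP. On the progress of the bonds, the two members are about the same in the N4-C7 distance, the share of its change in bond order that N6-C3 has made and the share of its change in bond order that N4-C7 has made, all at the transition state. N4-C7 and N6-C3 are about equally far along at the transition state of the ethyl member. Along the path, the transition state is early in both members.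

The step ends at the triazole, `CCn1nncc1Cc1cccnc1` for ethyl and `C=Cn1nncc1Cc1cccnc1` for vinyl. At that end, the reaction energy in electronic energy between the separate, relaxed molecules of the two sides at ωB97M-V/def2-TZVP//B3LYP-D3(BJ)/def2-SVP in the gas phase for the ethyl member, -77.9 kcal/mol, is lower than that for the vinyl member, -72.6 kcal/mol. Finally, the barrier in electronic energy above the separated molecules at B3LYP-D3(BJ)/def2-SVP in the gas phase for the vinyl member, 12.0 kcal/mol, is higher than that for the ethyl member, 10.2 kcal/mol.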